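`FC(F)(F)c1ccc([C@H:5]([CH:8]=[CH2:2])[S:9][C:4]#[N:3])cc1`

In the reactant, C5 is a saturated carbon bearing one hydrogen and three further groups: a benzene ring with a trifluoromethyl group at the opposite ring position, the sulfur S9, and the vinyl carbon C8, whose double bond runs to the methylene end C2. S9 is joined to C4, and C4 is tied to the nitrogen N3 by a triple bond. The step as drawn is `FC(F)(F)c1ccc([C@H:5]([CH:8]=[CH2:2])[S:9][C:4]#[N:3])cc1>>FC(F)(F)c1ccc(/[CH:5]=[CH:8]/[CH2:2][N:3]=[C:4]=[S:9])cc1`. The step drawn here, read from left to right, is a [3,3]-sigmatropic rearrangement of an allylic cyanate or thiocyanate to an isocyanate or isothiocyanate. In the drawn structures, N3-C2 forms and S9-C5 breaks. C4-S9 rises to a double bond, C5-C8 rises to a double bond, N3-C4 drops to a double bond, and C8-C2 drops to a single bond. At the transition state the reacting atoms form a ring of six atoms.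

How high is the barrier of this step? How far does that figure move from one kind of energy to the next? From which point is it counted?

For the count, what follows is electronic energy at ωB97M-V/def2-TZVP on geometries from B3LYP-D3(BJ)/def2-SVP in the gas phase wherever nothing else is named, with each barrier counted from the reactant at its lowest located minimum. The step has a barrier above the reactant at its lowest located minimum, in electronic energy at ωB97M-V/def2-TZVP//B3LYP-D3(BJ)/def2-SVP in the gas phase that comes to 22.7 kcal/mol. Next comes a barrier above the reactant at its lowest located minimum, in electronic energy with zero-point energy at ωB97M-V/def2-TZVP//B3LYP-D3(BJ)/def2-SVP in the gas phase that comes to 22.6 kcal/mol. The enthalpy stands as a barrier above the reactant at its lowest located minimum, in enthalpy at ωB97M-V/def2-TZVP//B3LYP-D3(BJ)/def2-SVP in the gas phase that comes to 22.1 kcal/mol.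

The free energy of activation is the difference in free energy between the transition state and the reactant, the quantity that enters the rate constant. In its plain harmonic form the step has a barrier above the reactant at its lowest located minimum, in free energy (harmonic, 1 atm) at ωB97M-V/def2-TZVP//B3LYP-D3(BJ)/def2-SVP in the gas phase that comes to 23.3 kcal/mol. At the lower level of the geometries, going from electronic energy to free energy (harmonic, 1 atm) at B3LYP-D3(BJ)/def2-SVP in the gas phase moves the barrier, counted from the reactant at its lowest located minimum, by 0.6 kcal/mol, which counts as about the same. The treatment of the low modes leads to a barrier above the reactant at its lowest located minimum, in free energy (low modes after Grimme, 1 atm) at ωB97M-V/def2-TZVP//B3LYP-D3(BJ)/def2-SVP in the gas phase that comes to 23.1 kcal/mol. A change of standard state gives a barrier above the reactant at its lowest located minimum, in free energy (harmonic, 1 M) at ωB97M-V/def2-TZVP//B3LYP-D3(BJ)/def2-SVP in the gas phase that comes to 23.3 kcal/mol. Its counterpart with the low modes treated is a barrier above the reactant at its lowest located minimum, in free energy (low modes after Grimme, 1 M) at ωB97M-V/def2-TZVP//B3LYP-D3(BJ)/def2-SVP in the gas phase that comes to 23.1 kcal/mol.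

From where, then, does the count start? The path offers a starting point of its own, and from there the step has a barrier above the minimum at the reactant end of the path, in electronic energy at ωB97M-V/def2-TZVP//B3LYP-D3(BJ)/def2-SVP in the gas phase that comes to 22.7 kcal/mol.

Where does the step lead? The step shows a -16.5 kcal/mol reaction energy between the minima at the two ends of the path, in electronic energy at B3LYP-D3(BJ)/def2-SVP in the gas phase. The path closes with a -7.3 kcal/mol reaction energy between the minima at the two ends of the path, in electronic energy at ωB97M-V/def2-TZVP//B3LYP-D3(BJ)/def2-SVP in the gas phase.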